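Which groups sit on the reacting atoms in `[H]/N=[CH:7]/[N:3](C)[C:2](N)=[O:8]>>[H]/N=[CH:7]/[O:8]/[C:2](N)=[N:3]/C`? N3 bears a methyl group, C2 an amino group, and C7 a hydrogen and a double bond to an imine nitrogen that carries its own hydrogen. A carbon-oxygen bond forms, a carbon-nitrogen bond breaks, a carbon-nitrogen single bond becomes a double bond and a carbon-oxygen double bond becomes a single bond: this step and the other members of its class, steps that start from one molecule, taken from two public data sets and computed anew, share this pattern of bonds. Membership goes by the changing bonds and by which of them share an atom, not by what else the molecule bears; the largest member has 10 non-hydrogen atoms.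

What is the reactant? It is a single open-chain molecule, a urea in which N3 links the carbonyl carbon C2 to the imine carbon C7. The chain runs from the imine nitrogen through C7, N3 and C2 to O8, the carbonyl oxygen. N3 has three carbon neighbours, C2, C7 and the methyl carbon, and C7 and C2 share no bond.

Which bonds change between these atoms? C7-O8 forms and C7-N3 breaks. C2-N3 rises to a double bond and C2-O8 drops to a single bond. At the saddle point the reacting atoms C7, N3, C2 and O8 form a ring of four atoms.

What is new in the product? It is again an open chain, now with an oxygen bridge: O8 links C7 and C2 by single bonds. C2 bears O8, the amino group and its double bond to N3, and N3 has two neighbours, C2 and the methyl carbon.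

Geometries from B3LYP-D3(BJ)/def2-SVP; on them electronic energies in the gas phase, barriers from the minimum at the reactant end of the path. From B3LYP-D3(BJ)/def2-SVP to ωB97M-V/def2-TZVP this step's barrier goes from 61.7 kcal/mol to 59.5 kcal/mol: by -2.2 kcal/mol. Of its class 122 steps are computed alike: for them that move has a median of -1.3 kcal/mol, and eight of ten lie between -2.6 kcal/mol and +2.0 kcal/mol: this step lies inside that span. The class moves by -1.3 kcal/mol in the median, by less than its allowance; on a single step the median may help or not; for a next step computed alike expect the barrier at ωB97M-V/def2-TZVP within 3.3 kcal/mol of its barrier at B3LYP-D3(BJ)/def2-SVP plus the class's median: it held in eight of ten or more of these steps. If nothing is added, this step's barrier at B3LYP-D3(BJ)/def2-SVP is 2.2 kcal/mol off the one at ωB97M-V/def2-TZVP; the class's median added gives a sum of 60.4 kcal/mol, 0.9 kcal/mol away: within the allowance. This step belongs to the 122 steps counted.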